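Exam question: how does the step `COC(=O)[C@@H]1C[C@@H:3]2[CH:7]=[C:4](C(=O)OC)[C@H:1]1[O:2][C:8]2=O>>COC(=O)[C@@H]1C[CH:3]=[CH:7][C:4](C(=O)OC)=[CH:1]1.O=[C:8]=[O:2]` run from its reactant end to its product end, and how high is its barrier?

C4 carries an ester group and is drawn double-bonded to C7. C1 carries O2 and is joined to C4 and to a ring carbon that bears the second ester group. C3 carries C8, the carbonyl carbon, and is joined to C7 and to a methylene carbon, which links it to that second ester-bearing carbon. O2 and C8 are bonded to each other, so these two atoms bridge C1 and C3. Two bonds break as drawn, C3-C8 and C1-O2. C3-C7 and C4-C1 each rise to a double bond, C7-C4 drops to a single bond, and O2-C8 rises to a double bond in the carbon dioxide that leaves. As drawn, from left to right, this step is a retro-Diels-Alder loss of carbon dioxide from the bicyclic adduct of a 2-pyrone and an alkene.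

From these structures the forecaster reasoned that C1-O2 would stretch ahead of C3-C8. The forecaster reasoned that the lone pairs on O2 could lean into the developing carbon-oxygen pi bond of the leaving fragment. It expected the ester on C4 to stabilise the unsaturation developing at C1. It thought that C3-C8 would be the stronger bond with less such help. The forecaster concluded that both bonds would be in motion at the saddle point, so the path should run in one stage. The forecaster argued that the release of a stable small molecule should keep the transition state from being late. It reasoned that the need to break a strong carbon-carbon bond should keep it from being early, so it would be central. The forecaster assumed that the conjugating ester on C4 would lower the barrier somewhat.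

Now to the path. Energies are given in electronic energy at B3LYP-D3(BJ)/def2-SVP in the gas phase, unless something else is named, and a barrier is counted from the minimum at the reactant end of the path. By bond order is meant the Wiberg bond order in the IAO basis. The atoms to watch are C3, C8, C1 and O2: 2% into the stretch of the path in which the bonds change, the electronic energy at B3LYP-D3(BJ)/def2-SVP in the gas phase stands at 11.1 kcal/mol above the minimum at the reactant end of the path; C3-C8 is 1.54 Å long (bond order 0.91), C1-O2 is 1.59 Å long (0.83).

Where does the transition state lie? The transition state comes at 52% of the stretch of the path in which the bonds change. The blind forecast that the transition state would be central holds: the two breaking bonds have made 55% of their change in bond order at the transition state, on average: by that measure (under 40% early, over 60% late) it is central; where it lies on the way, in per cent of the stretch, is another measure.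

How high is the barrier? The calculation finds a barrier of 40.3 kcal/mol in electronic energy above the minimum at the reactant end of the path at ωB97M-V/def2-TZVP//B3LYP-D3(BJ)/def2-SVP in the gas phase. Beside that value stands a barrier of 34.3 kcal/mol in electronic energy above the minimum at the reactant end of the path at B3LYP-D3(BJ)/def2-SVP in the gas phase. The blind forecast of 31.0 kcal/mol for the barrier in electronic energy above the minimum at the reactant end of the path at B3LYP-D3(BJ)/def2-SVP in the gas phase lies 3.3 kcal/mol under the calculated value.

Do C1-O2 and C3-C8 change together or one after the other? C1-O2 reaches half of its change at 40% of the stretch of the path in which the bonds change, and C3-C8 reaches half of its change at 57% of that stretch. C1-O2 is further along than C3-C8 at the transition state. Concerning the sequence, the blind forecast that C1-O2 would change before C3-C8 along the path holds: along the path C1-O2 changes before C3-C8. For the shape of the path, the forecast that the path would run in one stage holds: the path runs in one stage.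

Look again at C3-C8 and C1-O2: 97% into the stretch of the path in which the bonds change, the electronic energy at B3LYP-D3(BJ)/def2-SVP in the gas phase stands at 14.8 kcal/mol above the minimum at the reactant end of the path; C3-C8 is 2.39 Å long (bond order 0.08), C1-O2 is 2.42 Å long (0.03). The point at 97% of that stretch is not the path's end: its energy stands 20.2 kcal/mol above the minimum at the product end of the path. The calculation gives a reaction energy of -5.4 kcal/mol in electronic energy between the minima at the two ends of the path at B3LYP-D3(BJ)/def2-SVP in the gas phase.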